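The forecaster was given the structures, the bonds that change, the level and the medium, and it saw no energy, no length and no bond order. The reaction before it is `FC(CO[C@@]([O-:10])([NH2+:8]CCC)[C@@H](NC1C(=O)c2c(cccc2)C(C=1)=O)C(C)C)(F)F.c1cc[c:2]([nH:7]c1)=[O:4]>>c1cccc2C(=O)C(=CC(c12)=O)N[C@H]([C@@](OCC(F)(F)F)([NH:8]CCC)[OH:10])C(C)C.c1cc[n:7][c:2]([OH:4])c1`. In kind, the step is a proton relay via 2-pyridone that turns a zwitterionic tetrahedral adduct into the neutral one. The substrate `C(O[C@@]([O-:10])([NH2+:8]CCC)[C@H](C(C)C)NC1=CC(=O)c2ccccc2C1=O)C(F)(F)F` bears a positive charge on N8 and a negative charge on O10, and both atoms sit on one carbon. The pyridone `[nH:7]1[c:2](=[O:4])cccc1` carries H7 on N7 and has its carbonyl oxygen O4 on C2. The products are `C1(c2c(cccc2)C(C(N[C@H]([C@](OCC(F)(F)F)([OH:10])[NH:8]CCC)C(C)C)=C1)=O)=O` and `c1ccc[c:2]([n:7]1)[OH:4]`. O10-H7 and H8-O4 form; N8-H8 and N7-H7 break.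

The forecaster reasoned that charge separation on a single carbon should be very costly in the gas phase. It argued that neutralising both charges should release much energy, even after paying for what it mistook for the less favourable tautomer; in the gas phase the free hydroxypyridine is in fact slightly more stable than the pyridone. The forecaster expected the cyclic arrangement of the partners to be tight in the reactants, so little heavy-atom reorganisation should be needed. The forecaster concluded that the barrier should be little more than the shallow well that keeps the charged adduct a minimum. The forecaster judged the alkoxide oxygen O10 to be the driving force. It expected H7 to sit closer to O10 than to N7 at the saddle point. It pictured H8 as mostly on N8 and pulled toward O4 by negative charge building there. That would leave H8 and O4 in a short, strong contact.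

The geometries and energies rest on a neural network potential named OrbMol v2. The scale is gas-phase electronic energy, from the reactant-side minimum; at the start of the path the molecules lie together as one complex. For the step as a whole the calculation returns a reaction energy of -2.0 kcal/mol between the path's two minima, with the products together as one complex. At this level and between these minima, the step releases less energy than the forecaster expected. How high is the saddle point? The answer is a barrier of 3.9 kcal/mol. The blind guess of 2.5 kcal/mol for the barrier turned out 1.4 kcal/mol too low. The start is one located arrangement of the partners, in one conformer, which need not be the lowest.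

Next come the bonds themselves. GFN2-xTB provided the Wiberg bond orders. For the proton H7 there are an O10-H7 bond order of 0.52 at the saddle point and an N7-H7 bond order of 0.34. For the proton H8 there are an H8-O4 bond order of 0.19 and an N8-H8 bond order of 0.70. The carbon-oxygen bond of the pyridone shows an O4-C2 bond order of 1.38.

Lengths complete the picture. The two bonds to be broken appear with N8-H8 at 1.04 Å at the reactant end of the path and N7-H7 measuring 1.05 Å at the path's start. The two new bonds appear with O10-H7 measuring 0.99 Å in the path's last minimum and H8-O4 measuring 1.00 Å at the product end of the path. The computed geometry of the saddle point has N8-H8 at 1.10 Å at the saddle and N7-H7 measuring 1.36 Å at the transition state. The new bond to H7 appears with an O10-H7 distance of 1.14 Å in the transition structure. The guess of 1.20 Å for O10-H7 turned out 0.06 Å too long. The new bond to H8 appears with an H8-O4 distance of 1.49 Å at the saddle point. The guess of 1.45 Å for H8-O4 was 0.04 Å too short. The potential mimics ωB97M-V with def2-TZVPD. One shift fitted to DFT on related steps lowered the energy of the saddle point by three tenths of a kcal/mol. Zero-point energy is left out of the electronic energies, and a hydrogen moves in this step.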